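Take the reaction as drawn, and as you read it, ask which groups sit on or next to the reacting atoms: `O=[C:7]1[O:9][CH2:2][CH:3]=[CH:1][C@H:4]1C1CCC1>>O=[C:7]=[O:9].C1CC(/[CH:4]=[CH:1]/[CH:3]=[CH2:2])C1`. The step drawn here, read from left to right, is a retro-hetero-Diels-Alder loss of carbon dioxide from a 3,6-dihydro-2-pyranone to a diene.

Start with the reactant, `O=[C:7]1[O:9][CH2:2][CH:3]=[CH:1][C@H:4]1C1CCC1`. What do you see? A six-membered ring made of C7, O9, C2, C3, C1 and C4, with one carbon-carbon double bond in it, between C3 and C1. C7 is the carbonyl carbon: it carries an oxygen outside the ring, which has no label, and it is joined to the ring oxygen O9. The ring therefore holds an ester group. What sits on C4? One hydrogen and a cyclobutyl group, and C4 is a stereocentre as drawn. Its ring neighbours are the carbonyl carbon C7 and the alkene carbon C1. And at the other side of the ring oxygen? C2 is a plain methylene carbon, bearing two hydrogens, with O9 on one side and C3 on the other. C1 and C3 each bear one hydrogen and no other group.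

Which bonds change? C4-C7 breaks and C2-O9 breaks, and the ring comes apart into two pieces. O9-C7 rises to a double bond, and C7 now stands between two doubly bonded oxygens in carbon dioxide, `O=C=O`. Along the carbon chain, C4-C1 rises to a double bond, C1-C3 drops to a single bond, and C3-C2 rises to a double bond. That chain is the diene `[CH2:2]=[CH:3]/[CH:1]=[CH:4]/C1CCC1`: C4 now bears the cyclobutyl group and one hydrogen on a double bond drawn trans, and C2 is a terminal methylene carbon.

Electronic energies in the gas phase, barriers from the reactant at its lowest located minimum; both levels on geometries from B3LYP-D3(BJ)/def2-SVP. -3.0 kcal/mol: by so much this step's barrier moves from B3LYP-D3(BJ)/def2-SVP, 38.5 kcal/mol, to B3LYP-D3(BJ)/def2-TZVP, 35.5 kcal/mol. That move has a median of -2.9 kcal/mol in its class (476 steps computed alike) and runs from -3.5 kcal/mol to -2.3 kcal/mol in eight of ten: this step lies inside that span. Add the class's median to a barrier at B3LYP-D3(BJ)/def2-SVP: in eight of ten or more of these steps the sum lay within 0.6 kcal/mol of the barrier at B3LYP-D3(BJ)/def2-TZVP; on a next step of the class allow for as much. For this step too the sum came within the allowance: 35.6 kcal/mol, 0.1 kcal/mol from its barrier at B3LYP-D3(BJ)/def2-TZVP.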